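Start with what the drawing settles by itself: `CC[C:2]#[N+:5][CH2-:1].C[C:9]#[C:4]CC#N>>CC[C:2]1=[N:5][CH2:1][C:9](C)=[C:4]1CC#N`. C2 carries an ethyl group and is bonded to N5, which bears a formal positive charge. N5 also carries C1, a methylene end with a formal negative charge. In the alkyne, C9 carries a methyl group and C4 a cyanomethyl group. Two bonds form, C2-C4 and C1-C9. C4-C9 is drawn as a triple bond in the alkyne and as a double bond in the product, and C2-N5 likewise goes from a triple to a double bond. As drawn, from left to right, this step is a 1,3-dipolar cycloaddition of a nitrile ylide to an alkyne.

How high is the barrier of this step? Before any number can answer that, a sceptic has to ask what kind of energy is meant, which method produced it, and where the count begins. Unless something else is named, an energy here is an electronic energy at ωB97M-V/def2-TZVP on geometries from B3LYP-D3(BJ)/def2-SVP in the gas phase and a barrier is counted from the separated molecules. On that convention, the calculation gives a barrier of 7.0 kcal/mol in electronic energy above the separated molecules at ωB97M-V/def2-TZVP//B3LYP-D3(BJ)/def2-SVP in the gas phase.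

From what other point can the count start? The two partners also form a complex at the reactant end of the path, and that minimum is a starting point of its own. This zero yields a barrier of 12.8 kcal/mol in electronic energy above the complex of the two partners at ωB97M-V/def2-TZVP//B3LYP-D3(BJ)/def2-SVP in the gas phase.

How far apart do the two zeros lie on the geometries as they were optimised? Counted from the complex of the two partners the barrier in electronic energy at B3LYP-D3(BJ)/def2-SVP in the gas phase is 7.5 kcal/mol higher than counted from the separated molecules. Keep basis-set superposition in mind: with a double-zeta basis, partners that sit close use each other's basis functions, so the complex and the saddle point both come out a few kcal/mol too low relative to the separated molecules.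

Now hold the structures fixed and change the method: what becomes of the barrier? On the geometries optimised at B3LYP-D3(BJ)/def2-SVP, the saddle point's and those of the minima on both sides, the barrier in electronic energy above the separated molecules in the gas phase comes to 4.2 kcal/mol at B3LYP-D3(BJ)/def2-SVP, 6.2 kcal/mol at B3LYP-D3(BJ)/def2-TZVP, 4.7 kcal/mol at M06-2X/6-31G(d) and 7.0 kcal/mol at ωB97M-V/def2-TZVP. What has to be known next is the shift of each method against the one that produced the geometries. Set against B3LYP-D3(BJ)/def2-SVP, B3LYP-D3(BJ)/def2-TZVP//B3LYP-D3(BJ)/def2-SVP raises the barrier, counted from the separated molecules, by 2.0 kcal/mol; both barriers are in electronic energy in the gas phase. And the other pairing? Set against B3LYP-D3(BJ)/def2-SVP, M06-2X/6-31G(d)//B3LYP-D3(BJ)/def2-SVP moves the barrier, counted from the separated molecules, by 0.5 kcal/mol: the two values count as about the same; both barriers are in electronic energy in the gas phase.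

One question remains: where does the step lead? It ends at `CC[C:2]1=[N:5][CH2:1][C:9](C)=[C:4]1CC#N`, whose ring holds C2, N5, C1, C9 and C4. The step has a reaction energy of -86.6 kcal/mol in electronic energy between the minima at the two ends of the path at B3LYP-D3(BJ)/def2-SVP in the gas phase. The calculation finds a reaction energy of -91.9 kcal/mol in electronic energy between the minima at the two ends of the path at ωB97M-V/def2-TZVP//B3LYP-D3(BJ)/def2-SVP in the gas phase.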